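`ClC(Cl)(Cl)[C:7](=[NH:9])[O:6][CH2:3]/[CH:8]=[CH:1]/Cl`

How high is the barrier of the step below, and which number does "the barrier" stand for? In the reactant, C7 carries the trichloromethyl group, a double bond to N9 and a single bond to O6. O6 leads to the methylene carbon C3, and C3 is joined to C8, which is double-bonded to C1, the carbon that bears the chlorine. The step as drawn is `ClC(Cl)(Cl)[C:7](=[NH:9])[O:6][CH2:3]/[CH:8]=[CH:1]/Cl>>ClC(Cl)(Cl)[C:7]([NH:9][C@@H:1](Cl)[CH:8]=[CH2:3])=[O:6]`. N9-C1 forms and O6-C3 breaks. C7-O6 and C3-C8 each rise to a double bond, while N9-C7 and C8-C1 each drop to a single bond. At the saddle point the reacting atoms form a ring of six atoms, a chair.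

The step drawn here, read from left to right, is a [3,3]-sigmatropic rearrangement of an allylic imidate to an amide (the Overman type).

The forecaster reasoned that the trichloromethyl group would make the carbon-oxygen bond more willing to let go. The forecaster expected the chlorine on C1 to raise the barrier slightly by withdrawing density. The forecaster judged that trading a carbon-nitrogen double bond and a carbon-oxygen single bond for a carbon-oxygen double bond and a carbon-nitrogen single bond would release energy. It reasoned that the terminal alkene of the product and the loss of the chlorine from the alkene would trim that gain.

Here the level is ωB97M-V/def2-TZVP//B3LYP-D3(BJ)/def2-SVP in the gas phase, energies are told in electronic energy and a barrier is measured from the reactant at its lowest located minimum, save where something else is named. The calculation gives a barrier that comes to 37.3 kcal/mol above the reactant at its lowest located minimum, in electronic energy at ωB97M-V/def2-TZVP//B3LYP-D3(BJ)/def2-SVP in the gas phase. The blind forecast of 27.0 kcal/mol for the barrier in electronic energy above the reactant at its lowest located minimum at ωB97M-V/def2-TZVP//B3LYP-D3(BJ)/def2-SVP in the gas phase turned out 10.3 kcal/mol too low.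

What happens as the kind of energy is varied? The zero-point correction brings a barrier that comes to 36.0 kcal/mol above the reactant at its lowest located minimum, in electronic energy with zero-point energy at ωB97M-V/def2-TZVP//B3LYP-D3(BJ)/def2-SVP in the gas phase. Enthalpy comes next, with a barrier that comes to 35.6 kcal/mol above the reactant at its lowest located minimum, in enthalpy at ωB97M-V/def2-TZVP//B3LYP-D3(BJ)/def2-SVP in the gas phase.

The free energy of activation is the free-energy difference between the transition state and the reactant, the quantity that enters the rate of the step. The harmonic treatment yields a barrier that comes to 37.9 kcal/mol above the reactant at its lowest located minimum, in free energy (harmonic, 1 atm) at ωB97M-V/def2-TZVP//B3LYP-D3(BJ)/def2-SVP in the gas phase. A separate treatment of the low modes brings a barrier that comes to 37.1 kcal/mol above the reactant at its lowest located minimum, in free energy (low modes after Grimme, 1 atm) at ωB97M-V/def2-TZVP//B3LYP-D3(BJ)/def2-SVP in the gas phase. The other standard state then gives a barrier that comes to 37.9 kcal/mol above the reactant at its lowest located minimum, in free energy (harmonic, 1 M) at ωB97M-V/def2-TZVP//B3LYP-D3(BJ)/def2-SVP in the gas phase. With the low modes treated separately, that standard state has a barrier that comes to 37.1 kcal/mol above the reactant at its lowest located minimum, in free energy (low modes after Grimme, 1 M) at ωB97M-V/def2-TZVP//B3LYP-D3(BJ)/def2-SVP in the gas phase.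

From where is the climb counted? The path itself offers a starting point of its own, with a barrier that comes to 37.3 kcal/mol above the minimum at the reactant end of the path, in electronic energy at ωB97M-V/def2-TZVP//B3LYP-D3(BJ)/def2-SVP in the gas phase.

Now to where the step leads. The path ends with a reaction energy that comes to -14.8 kcal/mol between the minima at the two ends of the path, in electronic energy at ωB97M-V/def2-TZVP//B3LYP-D3(BJ)/def2-SVP in the gas phase. The geometry method has a reaction energy that comes to -17.4 kcal/mol between the minima at the two ends of the path, in electronic energy at B3LYP-D3(BJ)/def2-SVP in the gas phase. Another count gives a reaction energy that comes to -17.7 kcal/mol between the reactant and the product, each at its lowest located minimum, in electronic energy at ωB97M-V/def2-TZVP//B3LYP-D3(BJ)/def2-SVP in the gas phase. The blind forecast of -12.0 kcal/mol for the reaction energy in electronic energy between the reactant and the product, each at its lowest located minimum at ωB97M-V/def2-TZVP//B3LYP-D3(BJ)/def2-SVP in the gas phase turned out 5.7 kcal/mol too high.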